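`[CH2:9]=[CH:2][CH:6]=[CH2:1].C[C:5](C=O)=[CH2:4]`

Student: How high is the barrier when butadiene adds to this aldehyde, and how does the number depend on the level that is named with it?

Tutor: Look at the ring of six reacting atoms at the saddle point: C9, C2, C6 and C1 come from the diene `C=CC=C`, held s-cis, and C5 and C4 come from its partner `[CH2:4]=[C:5](C)C=O`, in which C5 carries both a methyl group and the aldehyde group. The labelled reaction is `[CH2:9]=[CH:2][CH:6]=[CH2:1].C[C:5](C=O)=[CH2:4]>>C[C@@:5]1(C=O)[CH2:1][CH:6]=[CH:2][CH2:9][CH2:4]1`. Read the bonds off the drawing. C9-C4 forms and C1-C5 forms, and these two new bonds join the two molecules into the cyclohexene `C[C@@:5]1(C=O)[CH2:1][CH:6]=[CH:2][CH2:9][CH2:4]1`. Inside the diene, C9-C2 drops to a single bond and C6-C1 drops to a single bond, while C2-C6 rises to a double bond. In the partner, C4-C5 drops to a single bond. The approach treated here is the exo one.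

That much the structures tell. Two things stay open. How high is the saddle point above the two separate molecules? And what do other levels give for that height?

Before any energy, the convention: the level is B3LYP-D3(BJ)/def2-SVP in the gas phase and the energies are given in electronic energy, unless something else is named; a barrier is counted from the separated molecules. The saddle point and the minima on both sides were optimised at that level, and each other level is a single point on those optimised structures.

Now the heights. Taking the geometry's own level, then the other basis set, then the other functional, on the geometries optimised at B3LYP-D3(BJ)/def2-SVP, the saddle point's and those of the minima on both sides, the barrier in electronic energy above the separated molecules in the gas phase comes to 13.0 kcal/mol at B3LYP-D3(BJ)/def2-SVP, 12.2 kcal/mol at B3LYP-D3(BJ)/6-31G(d) and 11.0 kcal/mol at PBE0-D3(BJ)/def2-SVP.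

The reaction energies get a paragraph of their own, in the same order of levels. For the ring closure the geometry's own level yields a -41.5 kcal/mol reaction energy in electronic energy between the separate, relaxed molecules of the two sides at B3LYP-D3(BJ)/def2-SVP in the gas phase. Next stands a -41.3 kcal/mol reaction energy in electronic energy between the separate, relaxed molecules of the two sides at B3LYP-D3(BJ)/6-31G(d)//B3LYP-D3(BJ)/def2-SVP in the gas phase. The third entry is a -51.9 kcal/mol reaction energy in electronic energy between the separate, relaxed molecules of the two sides at PBE0-D3(BJ)/def2-SVP//B3LYP-D3(BJ)/def2-SVP in the gas phase.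

Only the shifts of the barrier against the geometry's own level remain. For the change of basis set, in electronic energy in the gas phase, the change from B3LYP-D3(BJ)/def2-SVP to B3LYP-D3(BJ)/6-31G(d)//B3LYP-D3(BJ)/def2-SVP moves the barrier, counted from the separated molecules, by 0.8 kcal/mol, which counts as about the same. For the remaining level, in electronic energy in the gas phase, the change from B3LYP-D3(BJ)/def2-SVP to PBE0-D3(BJ)/def2-SVP//B3LYP-D3(BJ)/def2-SVP lowers the barrier, counted from the separated molecules, by 1.9 kcal/mol. Outside that comparison, ωB97M-V/def2-TZVP, which benchmarks usually find more accurate, gives this step a barrier of 20.2 kcal/mol and a reaction energy of -43.1 kcal/mol on the same geometries.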